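`C/[CH:2]=[N+:4](/C)[O-:8].C[C:6]([N+](=O)[O-])=[CH2:1]>>C[C@H:2]1[N:4](C)[O:8][CH2:1][C@@:6]1(C)[N+](=O)[O-]`

`CC/[CH:2]=[N+:4](/C)[O-:8].C[C:6]([N+](=O)[O-])=[CH2:1]>>CC[C@@H:2]1[N:4](C)[O:8][CH2:1][C@:6]1(C)[N+](=O)[O-]`

Taken from left to right as drawn, the one reaction is a 1,3-dipolar cycloaddition of a nitrone to an alkene and so is the other.

In the methyl member and the ethyl member alike, the left-hand side holds the same alkene: C6 bears a nitro group and a methyl group and is double-bonded to the methylene end C1. The other molecule on that side is a nitrone, in which C2 is double-bonded to N4, and N4 bears a methyl group and O8, with a positive formal charge on N4 and a negative one on O8. The right-hand side of each reaction is one molecule with a ring of five atoms: C2, N4, O8, C1 and C6. Two bonds stand there that the left-hand side lacks: C2-C6 and O8-C1. C2-N4 drops to a single bond, and C6-C1 drops to a single bond; the formal charges on N4 and O8 are gone. No bond between two atoms is lost outright. The one group that is changed stands on C2: a methyl group in the methyl member, an ethyl group in the ethyl member. On the left-hand side it sits on C2, an atom of the double bond to N4. On the right-hand side it sits on C2 again, the ring atom bonded to both N4 and C6, so on each side it stands on an atom whose bonds change.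

Lower means more negative or less positive, and a lower member is named only where the two differ by more than 1.0 kcal/mol; gas phase and electronic energy are common to the four reaction energies; at neither level is a structure relaxed again: reactants and products stand as optimised at B3LYP-D3(BJ)/def2-SVP; a reaction energy is, for both members, the difference between the separate, relaxed molecules of the two sides, left-hand side subtracted from right-hand side. At B3LYP/def2-SVP, -19.6 kcal/mol is computed as the reaction energy of the methyl member, -16.9 kcal/mol as that of the ethyl member, so that the methyl member lies 2.7 kcal/mol lower. The methyl member's reaction energy at B3LYP-D3(BJ)/def2-SVP amounts to -27.7 kcal/mol, the ethyl member's to -26.9 kcal/mol: a difference of 0.8 kcal/mol, too close to call. The difference, the ethyl member's reaction energy less the methyl member's, is itself a reaction energy: that of a formal exchange, the ethyl member's reaction run forwards and the methyl member's run backwards. From B3LYP/def2-SVP to B3LYP-D3(BJ)/def2-SVP, -8.1 kcal/mol is the shift of the methyl member's reaction energy and -10.0 kcal/mol that of the ethyl member's: the difference goes from +2.7 kcal/mol to +0.8 kcal/mol, a change of 1.9 kcal/mol. In this class, where 286 pairs of 353 reactions are counted, the median shift of a reaction energy is 6.9 kcal/mol in size, the median change of a difference 0.7 kcal/mol; eight in ten differences change by 1.4 kcal/mol or less; for the 188 pairs that can be ranked at B3LYP/def2-SVP, the ranking at B3LYP-D3(BJ)/def2-SVP is the same in 165, reversed in 2 and too close to call in 21; this pair is part of that count. If the pair is a new one of this class, carry the difference at B3LYP/def2-SVP over unchanged; eight times out of ten the difference at B3LYP-D3(BJ)/def2-SVP lies within 1.4 kcal/mol of that; of the 188 ranked pairs the ranking survives in 165; one reaction energy alone shifts by 6.9 kcal/mol in the median, at least double the 0.7 kcal/mol of a difference; the 1.4 kcal/mol reflects how the differences scatter, not how accurate either level is. This pair: a change of 1.9 kcal/mol in the difference, outside the 1.4 kcal/mol that covers eight pairs in ten; and a ranking is possible at B3LYP/def2-SVP (the methyl member lower) but not at B3LYP-D3(BJ)/def2-SVP.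

How often such an estimate holds was counted on some computed cases of the class; for further cases it may hold less often.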